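The groups at the reacting atoms can be read straight off the drawing: `CO[c:4]1[cH:8][cH:2]c(=O)o[cH:3]1.C[C:9]#[C:7]C=O>>CO[C:4]1=[CH:8][C@@H:2]2C(=O)O[C@H:3]1[C:7](C=O)=[C:9]2C`. As drawn, from left to right, this step is a Diels-Alder reaction of a 2-pyrone with an alkyne. In the pyrone `CO[c:4]1[cH:8][cH:2]c(=O)o[cH:3]1`, C2 carries one hydrogen and stands next to the ring carbonyl carbon. C3 also carries one hydrogen and is bonded to the ring oxygen. The remaining two ring carbons are C8, with one hydrogen, and C4, which holds the methoxy group and is bonded to C3. In the alkyne `C[C:9]#[C:7]C=O`, C9 bears a methyl group and C7 bears an aldehyde group. Neither alkyne carbon carries a hydrogen. The product is `CO[C:4]1=[CH:8][C@@H:2]2C(=O)O[C@H:3]1[C:7](C=O)=[C:9]2C`. Two bonds are new in it: C2-C9 joins the methyl-bearing alkyne carbon to the carbon beside the carbonyl, and C3-C7 joins the aldehyde-bearing alkyne carbon to the carbon on the ring oxygen. No bond is gone. C9-C7, a triple bond in the alkyne, is a double bond in the product. C2-C8 drops to a single bond, C4-C3 drops to a single bond, and C8-C4 rises to a double bond. The new ring of the product holds six carbons. C2 and C3 are bridgeheads, linked by three bridges of two atoms each: C8 and C4, C9 and C7, and the carbonyl carbon with the ring oxygen. Reaction energies are differences between the separate, relaxed molecules of the two sides; only the level of the energy changes: the geometries are those of B3LYP-D3(BJ)/def2-SVP; the energies are electronic, in the gas phase. The reaction energy of this step is -47.1 kcal/mol at B3LYP-D3(BJ)/def2-SVP, -40.3 kcal/mol at B3LYP-D3(BJ)/def2-TZVP: the reaction energy shifts by +6.8 kcal/mol. Within the class, over 389 counted steps, the median shift is +7.0 kcal/mol, with eight of ten between +6.3 kcal/mol and +8.0 kcal/mol; this step is among those counted and lies inside that span. For a further step in this class, add 7.0 kcal/mol to the value at B3LYP-D3(BJ)/def2-SVP, and the result estimates its reaction energy at B3LYP-D3(BJ)/def2-TZVP, allowing 1.0 kcal/mol, as far as that span reaches from the median; it is the shift's spread that the margin measures: how near either level comes to the true value is another matter. On this step: -47.1 kcal/mol plus 7.0 kcal/mol gives -40.1 kcal/mol; at B3LYP-D3(BJ)/def2-TZVP the calculation gives -40.3 kcal/mol; the difference, 0.2 kcal/mol, is inside the margin. For steps of this kind the more reliable ωB97M-V/def2-TZVP puts the reaction energy about 9 kcal/mol lower than B3LYP-D3(BJ)/def2-TZVP does, which would make it about -49 kcal/mol for this step.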